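I start with what is drawn. The two partners are `[F-:5]` and `C[CH:7](C)[CH2:6][Br:4]`. The fluoride F5 is a bare anion with nothing attached. In the bromide, C6 is a methylene carbon and it carries Br4. Its neighbour C7 bears two methyl groups and one hydrogen, H7. So the hydrogen I care about sits one carbon away from the carbon that holds the bromine.

Now the products: `[FH:5]`, `C[C:7](C)=[CH2:6]` and `[Br-:4]`. I read the changes off directly. F5-H7 forms. H7-C7 breaks. C6-Br4 breaks. C7-C6 rises to a double bond. That is an elimination, and the shape of its transition state in the calculation is anti.

What is open? Where on the path does the transition state lie? Do the hydrogen's two bonds change one after the other or jointly? How high is the barrier?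

I fix my terms, then I walk: by bond order is meant the Wiberg bond order in the IAO basis, by charge the IAO charge. For the energies, barriers are counted from the complex of the two partners; the geometries were optimised in that medium too; unless something else is named they are given in electronic energy, in a conductor-like polarizable continuum model of acetonitrile, at B3LYP-D3(BJ)/ma-def2-SVP (with p functions on hydrogen).

I begin at the reactant end. There I look at three things: the distance from the fluoride to the hydrogen, the bond from that hydrogen to its carbon, and the bond from the methylene carbon to bromine. In the computed path, at 4% of the stretch of the path in which the bonds change the electronic energy at B3LYP-D3(BJ)/ma-def2-SVP (with p functions on hydrogen) in a conductor-like polarizable continuum model of acetonitrile is 2.4 kcal/mol above the complex of the two partners, with F5-H7 at 1.81 Å (bond order 0.07), H7-C7 at 1.12 Å (0.82), C6-Br4 at 2.06 Å (0.89).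

Next I want the top. Where is it? On the same scale, the transition state comes at 49% of the stretch of the path in which the bonds change. I look at the same three distances at that place, where at 49% of the stretch of the path in which the bonds change the electronic energy at B3LYP-D3(BJ)/ma-def2-SVP (with p functions on hydrogen) in a conductor-like polarizable continuum model of acetonitrile is 10.9 kcal/mol above the complex of the two partners, with F5-H7 at 1.35 Å (bond order 0.26), H7-C7 at 1.27 Å (0.52), C6-Br4 at 2.48 Å (0.45). How is the position of the saddle point to be judged? Judged by how far the bond changes have come, the transition state is central.

Now the height. The climb comes out as a 10.9 kcal/mol barrier in electronic energy above the complex of the two partners at B3LYP-D3(BJ)/ma-def2-SVP (with p functions on hydrogen) in a conductor-like polarizable continuum model of acetonitrile. A second level on the same geometries yields a 12.1 kcal/mol barrier in electronic energy above the complex of the two partners at ωB97M-V/def2-TZVP//B3LYP-D3(BJ)/ma-def2-SVP (with p functions on hydrogen) in a conductor-like polarizable continuum model of acetonitrile.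

I go on to the product end. The hydrogen has to belong to fluorine there, and the bromide has to be on its own. I check the same three bonds again. In the optimised path, at 98% of the stretch of the path in which the bonds change the electronic energy at B3LYP-D3(BJ)/ma-def2-SVP (with p functions on hydrogen) in a conductor-like polarizable continuum model of acetonitrile is 8.6 kcal/mol below the complex of the two partners, with F5-H7 at 0.97 Å (bond order 0.63), H7-C7 at 1.89 Å (0.09), C6-Br4 at 2.97 Å (0.03).

One question remains, the one about the hydrogen. It has an old partner in C7 and a new partner in F5. How do these two changes relate? I take the midpoints of each. For the new bond, F5-H7 is half changed at 52% of the stretch of the path in which the bonds change. For the old one, H7-C7 is half changed at 51% of that stretch. As for the sequence, along the path H7-C7 and F5-H7 change together.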